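A: Given `C[Si](C)(C)C[C:5]1=[CH:1][CH:4]=[CH:9][C@H:3]1[SiH3:8]>>C[Si](C)(C)C[C@:5]1([SiH3:8])[CH:1]=[CH:4][CH:9]=[CH:3]1`, the forecaster pictured a bridged transition state, with Si8 partly bonded to both C3 and C5.

B: What does the drawing itself give?

A: The ring has five atoms. Si8 stands on the saturated carbon C3, and C5 carries the trimethylsilylmethyl group. Si8-C3 breaks and Si8-C5 forms. C5-C1 and C4-C9 drop to single bonds, and C3-C9 and C1-C4 rise to double bonds. As drawn, from left to right, this step is a [1,5]-sigmatropic shift of a silyl group around a cyclopentadiene ring.

B: What did the forecaster make of the silicon?

A: The forecaster reasoned that silicon would form long bonds and would tolerate hypervalent-like bonding. The forecaster concluded that this should ease the migration.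

B: And the substituent on C5?

A: The product would place two large groups on one saturated carbon, and the forecaster judged that it should be somewhat less stable than the reactant. Bringing the silicon near the alkyl group should add a little to the barrier.

B: What did that suggest for the saddle point?

A: The forecaster expected a late transition state, leaning toward the product side. Both silicon-carbon distances were expected to stretch well beyond a normal single bond, with the bond to C5 slightly the shorter of the two.

B: How high is the climb, then?

A: Energies are given in electronic energy at ωB97M-V/def2-TZVP//B3LYP-D3(BJ)/def2-SVP in the gas phase, unless something else is named, and a barrier is counted from the reactant at its lowest located minimum. The calculation gives a barrier of 13.2 kcal/mol in electronic energy above the reactant at its lowest located minimum at ωB97M-V/def2-TZVP//B3LYP-D3(BJ)/def2-SVP in the gas phase. The blind forecast of 16.0 kcal/mol for the barrier in electronic energy above the reactant at its lowest located minimum at ωB97M-V/def2-TZVP//B3LYP-D3(BJ)/def2-SVP in the gas phase lies 2.8 kcal/mol over the calculated value.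

B: And the two sides of the step?

A: The step comes with a 4.3 kcal/mol reaction energy in electronic energy between the separate, relaxed molecules of the two sides at ωB97M-V/def2-TZVP//B3LYP-D3(BJ)/def2-SVP in the gas phase. The path runs in one stage.

B: Now the silicon bonds. What does the bond to C5 look like?

A: On that side the path has an Si8-C5 distance of 1.94 Å at the product end of the path, against an Si8-C5 distance of 2.15 Å at the transition state. The forecast of 2.32 Å for Si8-C5 is 0.17 Å longer than the calculated value.

B: And the bond to C3?

A: The optimised structures have an Si8-C3 distance of 1.92 Å at the reactant end of the path, against an Si8-C3 distance of 2.16 Å at the transition state. The forecast of 2.40 Å for Si8-C3 is 0.24 Å longer than the calculated value.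

B: How is the charge shared out along the way?

A: The charges are IAO charges and the bond orders are of Wiberg's kind, in the IAO basis, at B3LYP-D3(BJ)/def2-SVP. The migrating group shows Si8 with a charge of 0.65 e at the reactant end of the path, then Si8 with a charge of 0.68 e at the transition state. The carbon it leaves has C3 with a charge of -0.35 e at the reactant end of the path, then C3 with a charge of -0.25 e at the transition state. The carbon it goes to has C5 with a charge of 0.01 e at the reactant end of the path, then C5 with a charge of -0.08 e at the transition state.

B: How far have the bonds come at the top of the climb?

A: The two silicon bonds carry an Si8-C5 bond order of 0.42 and an Si8-C3 bond order of 0.43. Around the ring stand a C3-C9 bond order of 1.34 and a C1-C4 bond order of 1.44. Beside these come a C5-C1 bond order of 1.30 and a C4-C9 bond order of 1.45. Si8-C5 has covered 53% of the way to its product bond order, and Si8-C3 has covered 51% of the way to its product bond order. On average the two forming and breaking bonds stand at 52% of their change in bond order, with a synchronicity of 0.99 at the transition state. The blind forecast that the transition state would be late does not hold: the saddle point is central.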